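The forecaster's first thought on seeing `c1cc(cc2ccccc12)-c1c(nc2c(cc(cc2)NC[C:6]#[CH:8])n1)C.C1CCC(CC1)[N:2]=[N+:4]=[N-:9]>>c1c2cc(ccc2ccc1)-c1c(C)nc2ccc(cc2n1)NC[c:6]1[n:9][n:4][n:2]([cH:8]1)C1CCCCC1` was that the large fused ring system should have almost no say over the reacting atoms. The forecaster reasoned that the aminomethyl link kept that ring system apart from the alkyne. The forecaster had the structures, the changing bonds, the method and the questions, but no number.

The drawing shows a cycloaddition of an azide to a terminal alkyne that gives the 1,4-triazole.

What can be read off the drawing? C8 is the terminal alkyne carbon and bears a hydrogen, and C6 bears the methylene group. N2 bears the cyclohexyl group, N4 is the central azide nitrogen and N9 is the terminal one. In the product C8-N2 and C6-N9 are new bonds. What has to be known is how much this costs, and how close the atoms of those two new bonds stand at the transition state.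

On the cost, the forecaster judged both partners to be plain ones. The barrier should be close to that of a simple alkyl azide with a small alkyl alkyne. The forecaster reasoned that bending both partners away from linearity would be the main expense. It thought that orbital stabilisation would give little of this back.

On the distances, the forecaster expected the terminal carbon C8 to approach more closely and to carry the larger orbital share. The methylene group on C6 should keep that carbon a little further off. The forecaster concluded that C8-N2 would be slightly shorter than C6-N9.

What can test all this?

Coordinates and energies were obtained with OrbMol v2 (a neural network potential). The potential mimics ωB97M-V/def2-TZVPD. Geometries and energies both include a correction from a small network taught on related steps at the potential's target DFT level. Barriers are counted from the isolated molecules, as gas-phase electronic energy.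

How high, then, is the climb? The calculation arrives at a 17.2 kcal/mol barrier. The blind forecast of 20.0 kcal/mol for the barrier turned out 2.8 kcal/mol too high. The barrier is that of a single starting conformer.

And how do the two sides of the equation compare? Here this step shows a reaction energy of -77.0 kcal/mol between the separated, relaxed molecules of both sides.

What do the new bonds look like in the finished ring? The triazole has C8-N2 measuring 1.35 Å at the product end of the path and a C6-N9 distance of 1.35 Å at the end of the path.

Now the saddle point itself. Bond orders (Wiberg) and charges come from GFN2-xTB. How far have the bonds changed there? The two new contacts appear as C8-N2 with a bond order of 0.26 in the transition structure and C6-N9 with a bond order of 0.25. Within the alkyne and the azide, the same structure has C8-C6 with a bond order of 2.59, N2-N4 with a bond order of 1.47 and N4-N9 with a bond order of 2.10.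

What distance, then, separates the atoms at the terminal carbon? The computed structure has C8-N2 at 2.11 Å in the transition structure. The guess of 2.15 Å for C8-N2 came out 0.04 Å too long.

And at the carbon with the methylene group? Here the calculation places a C6-N9 distance of 2.18 Å in the transition state. The forecast of 2.22 Å for C6-N9 was 0.04 Å too long.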